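In `c1coc([C:5]2(c3ncco3)[N:2]=[N:6][CH2:7][S:3]2)n1`, C5 carries two oxazole rings and is bonded to N2 and S3, while C7 is a bare methylene between N6 and S3. N2 and N6 are joined by a double bond. The step as drawn is `c1coc([C:5]2(c3ncco3)[N:2]=[N:6][CH2:7][S:3]2)n1>>c1coc([C-:5](c2ncco2)[S+:3]=[CH2:7])n1.[N:2]#[N:6]`. As drawn, from left to right, this step is a loss of dinitrogen from a 2,5-dihydro-1,3,4-thiadiazole to a reactive thiocarbonyl ylide, which goes on to a thiirane in the Barton-Kellogg olefination. Two bonds break, C7-N6 and N2-C5. N2 and N6 leave as dinitrogen, `N#N`, and C5, S3 and C7 remain in `[CH2:7]=[S+:3][C-:5](c1ncco1)c1ncco1`, where C7-S3 rises to a double bond. C5 bears the formal negative charge there and S3 the positive one.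

The forecaster reasoned that the two oxazole rings on C5 would spread the electrons left there as N2-C5 stretched. C7 would offer no such help, so stretching C7-N6 should place charge on a primary carbon and cost more. From the structures one would expect N2-C5 to lengthen well ahead of C7-N6. The forecaster pictured the second cleavage on the downhill slope past the saddle point. The path should then run in two stages through a single transition state. It reasoned that one bond mostly gone and the other hardly touched would place that transition state at the centre. The forecaster argued that help from the two rings and a delocalized ylide would ease the barrier.

Barriers are counted from the minimum at the reactant end of the path; unless something else is named they are given in electronic energy, in the gas phase, at B3LYP-D3(BJ)/def2-SVP. Throughout, the bond orders are of Wiberg's kind, in the IAO basis. The bonds to look at are C7-N6 and N2-C5. At 2% of the stretch of the path in which the bonds change the electronic energy at B3LYP-D3(BJ)/def2-SVP in the gas phase is 3.3 kcal/mol above the minimum at the reactant end of the path, with C7-N6 at 1.47 Å (bond order 1.00), N2-C5 at 1.64 Å (0.82). Where does the transition state lie? The transition state comes at 55% of the stretch of the path in which the bonds change. The blind forecast that the transition state would be central holds: judged by how far the bond changes have come at the transition state, 56% on average (under 40% early, over 60% late), the transition state is central; the per cent of the stretch says where it lies on the way, which is another measure. How do C7-N6 and N2-C5 stand there? At 55% of the stretch of the path in which the bonds change the electronic energy at B3LYP-D3(BJ)/def2-SVP in the gas phase is 13.0 kcal/mol above the minimum at the reactant end of the path, with C7-N6 at 1.76 Å (bond order 0.60), N2-C5 at 2.36 Å (0.28). At the transition state, N2-C5 is further along than C7-N6. Do the two bonds change together or one after the other? The blind forecast that N2-C5 would change before C7-N6 along the path holds: along the path N2-C5 changes before C7-N6. N2-C5 is half changed at 33% of the stretch of the path in which the bonds change, and C7-N6 is half changed at 59% of that stretch. Now the shape of the path. The blind forecast that the path would run in two stages does not hold: the path has a single stage. How high is the climb? The energy profile has a barrier of 21.4 kcal/mol in electronic energy above the minimum at the reactant end of the path at ωB97M-V/def2-TZVP//B3LYP-D3(BJ)/def2-SVP in the gas phase. The path itself carries a barrier of 13.0 kcal/mol in electronic energy above the minimum at the reactant end of the path at B3LYP-D3(BJ)/def2-SVP in the gas phase. The blind forecast of 25.0 kcal/mol for the barrier in electronic energy above the minimum at the reactant end of the path at B3LYP-D3(BJ)/def2-SVP in the gas phase came out 12.0 kcal/mol too high. At 55% of the stretch of the path in which the bonds change the path is not yet at its end: the energy there lies 25.0 kcal/mol above the minimum at the product end of the path. The calculation gives a reaction energy in electronic energy between the minima at the two ends of the path at B3LYP-D3(BJ)/def2-SVP in the gas phase that comes to -12.0 kcal/mol.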